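A: Take the ring of the reacting atoms at the transition state of `C[Si](C)(C)C[C:6]([S:1][CH2:7][CH:4]=[CH2:5])=[CH2:3]>>C[Si](C)(C)C[C:6](=[S:1])[CH2:3][CH2:5][CH:4]=[CH2:7]`: six atoms, S1, C6, C3, C5, C4 and C7, arranged as a chair.

B: Walk round it. What is bonded to what in `C=CCSC(=C)C[Si](C)(C)C`?

A: S1 carries two carbons. On one side stands C6, which shares a double bond with the methylene end C3. On the other side stands C7, the methylene of an allyl group, and that group ends in the double bond between C4 and the methylene end C5.

B: And the silicon?

A: C6 also bears a trimethylsilylmethyl group. The silicon and its methylene lie outside the six atoms, and none of their bonds is among those that change.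

B: So C3 and C5 are the two methylene ends. What can join them?

A: C3-C5 forms. S1-C7 breaks in the same step, which leaves the sulfur bonded to C6 alone.

B: Then the sulfur needs a second bond to C6.

A: C6-S1 rises to a double bond, and C3-C6 drops to a single bond. At the other end, C7-C4 rises to a double bond, and C4-C5 drops to a single bond.

B: Count it for me. How many bonds are made and lost outright?

A: One forms and one breaks, and each of the two double bonds moves along the chain by one position.

B: What does the far end of the path look like as drawn?

A: It is `[CH2:7]=[CH:4][CH2:5][CH2:3][C:6](=[S:1])C[Si](C)(C)C`, an open chain like the reactant. C7, bonded to sulfur at the start, is now the methylene end of a terminal double bond. C3 and C5 are two linked methylene groups between C6 and C4.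

B: How high is the saddle point?

A: Energies are electronic, at B3LYP-D3(BJ)/def2-SVP; the barrier is counted from the minimum at the reactant end of the path; each number in a solvent rests on single points at the gas-phase geometries and is set against the gas phase; 0.5 kcal/mol or less counts as about the same.

A: The calculation finds a barrier of 19.4 kcal/mol in the gas phase.

B: In acetonitrile the conductor-like model lowers the barrier by 0.5 kcal/mol and SMD lowers it by 1.0 kcal/mol: the first counts as about the same as in the gas phase.

A: In toluene the conductor-like model lowers the barrier by 0.2 kcal/mol and SMD lowers it by 1.0 kcal/mol: the first counts as about the same as in the gas phase.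

B: In the conductor-like model the barrier comes out about the same in acetonitrile and in toluene: 0.3 kcal/mol apart.

A: By charge is meant the IAO charge.

B: The labelled atoms are S1 and the five carbons C3, C4, C5, C6 and C7 as drawn in the reaction; at them C3-C5 forms, S1-C7 breaks, C6-S1 and C7-C4 rise to double bonds, and C3-C6 and C4-C5 drop to single bonds.

A: At the transition state the labelled atoms bear 0.18 e less charge, signs aside, than at the reactant end of the path.

A: Take 100 steps computed alike whose labelled atoms bear over 0.10 e less charge, signs aside, at the transition state: acetonitrile in the conductor-like model lowers the barrier in 31 of them, leaves it about the same in 36 and raises it in 33; this step is among the 36 with about the same barrier; in SMD acetonitrile lowers this step's barrier.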